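`c1ccc(O[C:9]([CH:1]=[C:6]=[O:3])=[O:10])cc1.COC[CH:7]=[O:5]`

Start with the drawn structures, nothing else. The ketene partner `c1ccc(O[C:9]([CH:1]=[C:6]=[O:3])=[O:10])cc1` is the same in every member: C6 is the ketene carbon, bonded to O3 and C1, and C1 carries C9, the ester carbon with its carbonyl oxygen O10 and the phenoxy group. The other partner is an aldehyde, with O5 on C7, and the group on C7 is the one place that varies. The methoxymethyl member as a reference: `c1ccc(O[C:9]([CH:1]=[C:6]=[O:3])=[O:10])cc1.COC[CH:7]=[O:5]>>COC[C@@H:7]1[O:10][C:9](Oc2ccccc2)=[CH:1][C:6](=[O:3])[O:5]1`.

Two bonds form in every member: O10-C7 and C6-O5. In the same step C9-C1 gains double-bond character, while O10-C9, C1-C6 and C7-O5 each drop to a single bond. The drawn product, here that of the cyclopropyl member, `[O:3]=[C:6]1[CH:1]=[C:9](Oc2ccccc2)[O:10][C@H:7](C2CC2)[O:5]1`, has a six-membered ring with two ring oxygens. C7 is a member of that ring, so the varied group stands directly on an atom that gains a new bond.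

Now what differs. In all four the atom bonded to C7 is a carbon. In the methoxymethyl partner `COCC=O` and the ethyl partner `CCC=O` it is a methylene carbon at the start of an open chain; the chain continues to an oxygen in the methoxymethyl group and to a methyl end in the ethyl group. In `O=CC1CC1` that carbon belongs to a three-membered ring, and in `O=CC(F)(F)F` it bears three fluorines. That makes three kinds of group: open chain, ring, fluorinated carbon.

Two questions, then. How high is the barrier in each member, and what else moves from member to member along with it?

Energies come next, with one convention for all of them: unless something else is named, an energy here is an electronic energy at ωB97M-V/def2-TZVP on geometries from B3LYP-D3(BJ)/def2-SVP in the gas phase, and a barrier is counted from the separated molecules. Taking the methoxymethyl and cyclopropyl members side by side, the barrier in electronic energy above the separated molecules at ωB97M-V/def2-TZVP//B3LYP-D3(BJ)/def2-SVP in the gas phase for the methoxymethyl member, 2.6 kcal/mol, and that for the cyclopropyl member, 3.3 kcal/mol, are about the same. For the other pair, the barrier in electronic energy above the separated molecules at ωB97M-V/def2-TZVP//B3LYP-D3(BJ)/def2-SVP in the gas phase for the trifluoromethyl member, 4.5 kcal/mol, and that for the ethyl member, 3.5 kcal/mol, are about the same. The calculation ends up with a range of 1.9 kcal/mol between the lowest and the highest value of the barrier in electronic energy above the separated molecules at ωB97M-V/def2-TZVP//B3LYP-D3(BJ)/def2-SVP in the gas phase in the series.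

One quantity at a time from here. Does the reaction energy move from member to member with the barrier? For the overall step, in rising order of the reaction energy in electronic energy between the separate, relaxed molecules of the two sides at ωB97M-V/def2-TZVP//B3LYP-D3(BJ)/def2-SVP in the gas phase: the methoxymethyl member, -23.0 kcal/mol; the trifluoromethyl member, -21.7 kcal/mol, and the ethyl member, -21.1 kcal/mol, about the same; the cyclopropyl member, -18.0 kcal/mol.

Next, the transition state itself. For the terms used from here on: bond orders are Wiberg bond orders in the IAO basis and charges are IAO charges, at B3LYP-D3(BJ)/def2-SVP. As for its position on the path, the transition state is early in all four members.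

Which of the two new bonds has come further in each member? Start with the lengths. For O10-C7, in rising order of the length of O10-C7 at the transition state: the trifluoromethyl member, 1.96 Å; the methoxymethyl member, 2.16 Å; the ethyl member, 2.21 Å, and the cyclopropyl member, 2.23 Å, about the same. For C6-O5, in rising order of the length of C6-O5 at the transition state: the cyclopropyl member, 1.76 Å; the methoxymethyl member, 1.89 Å, and the ethyl member, 1.91 Å, about the same; the trifluoromethyl member, 2.00 Å.

Now the members one by one. In the calculation, at the transition state of the ethyl member, C6-O5 is further along than O10-C7, and at the transition state of the cyclopropyl member, C6-O5 is further along than O10-C7. The fluorinated member has its own result: at the transition state of the trifluoromethyl member, O10-C7 and C6-O5 are about equally far along.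

Last quantity: how are the charges spread over the atoms that take up the new bonds? Take them one atom at a time. At the aldehyde carbon, in rising order of the charge on C7 at the transition state: the trifluoromethyl member, 0.25 e; the methoxymethyl member, 0.30 e, and the cyclopropyl member, 0.31 e, and the ethyl member, 0.32 e, about the same. At the aldehyde oxygen, in rising order of the charge on O5 at the transition state: the trifluoromethyl member, -0.41 e; the ethyl member, -0.36 e, and the methoxymethyl member, -0.36 e, about the same; the cyclopropyl member, -0.32 e. At the ester oxygen, in rising order of the charge on O10 at the transition state: the cyclopropyl member, -0.50 e, and the ethyl member, -0.48 e, and the methoxymethyl member, -0.48 e, about the same; the trifluoromethyl member, -0.43 e.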